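`C/[N:2]=[N+:1](\C)[N-:5]C(=O)C(F)(F)F.COC(=O)O[CH:9]=[CH2:8]`

The structures as drawn put a methyl group on N2, a methyl group on N1 and a trifluoroacetyl group on N5, and on the alkene a methoxycarbonyloxy group on C9 beside the unsubstituted methylene end C8: `C/[N:2]=[N+:1](\C)[N-:5]C(=O)C(F)(F)F.COC(=O)O[CH:9]=[CH2:8]>>COC(=O)O[C@@H:9]1[N:2](C)[N:1](C)[N:5](C(=O)C(F)(F)F)[CH2:8]1`. The step drawn here, read from left to right, is a 1,3-dipolar cycloaddition of an azimine to an alkene. The azimine `C/[N:2]=[N+:1](\C)[N-:5]C(=O)C(F)(F)F` is an open chain of three nitrogen atoms. N2 is joined to N1 by a double bond, N1 bears the formal positive charge, and N5 bears the formal negative charge. The alkene `COC(=O)O[CH:9]=[CH2:8]` has its double bond between C9 and C8; C9 carries one hydrogen and C8 carries two. Two bonds form: N2-C9 joins the methyl-bearing end of the chain to the oxygen-bearing alkene carbon, and N5-C8 joins the acylated end of the chain to the methylene carbon. N2-N1 drops to a single bond, and C9-C8 drops to a single bond. In the product `COC(=O)O[C@@H:9]1[N:2](C)[N:1](C)[N:5](C(=O)C(F)(F)F)[CH2:8]1` the five-membered ring runs N2, N1, N5, C8, C9, and the formal charges are gone. Each of the three ring nitrogens carries three single bonds. C9 is the one stereocentre drawn, with one configuration given.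

All barriers rest on electronic energies from B3LYP-D3(BJ)/def2-SVP; each barrier stands above the separated molecules; a solvent model enters by single points alone, on the geometries optimised in the gas phase. This step's numbers are for its endo transition state. For this step the calculation gives a barrier of 13.0 kcal/mol in a conductor-like polarizable continuum model of acetonitrile and of 11.7 kcal/mol in the SMD (solvation model based on density) continuum model of acetonitrile; the shift with the change of model is -1.3 kcal/mol. Among the steps counted for the class, 224 in all, the barrier shifts by a median of -0.7 kcal/mol, in eight of ten steps by -1.2 kcal/mol to -0.3 kcal/mol; this step is one of the counted; it lies below that span. When a further step of the class is taken up, the barrier in the conductor-like model of acetonitrile less 0.7 kcal/mol serves as the estimate of the one in the SMD model of acetonitrile, in most cases within 0.5 kcal/mol, the farthest that the span runs from its median; the margin takes up the spread of the shift: how near a continuum model comes to a real solvent is another matter; at 0.5 kcal/mol the margin is over half of the median's 0.7 kcal/mol: the rule says which way the barrier shifts rather than how far. For the step at hand, 13.0 kcal/mol less 0.7 kcal/mol gives 12.3 kcal/mol; the barrier computed in the SMD model of acetonitrile is 11.7 kcal/mol, a distance of 0.6 kcal/mol, outside the margin; with nothing taken off the gap would be 1.3 kcal/mol.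

How often such an estimate holds was counted on some computed cases of the class; for further cases it may hold less often.

On the same geometries the more reliable ωB97M-V/def2-TZVP puts this step's gas-phase barrier 11.0 kcal/mol higher than B3LYP-D3(BJ)/def2-SVP does.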